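A: The forecaster could see the drawn structures and the list of bonds that change, and it could see no number from the calculation. The step as drawn: `[O:8]([C:5](C)([CH3:6])C)[C:7](NC(=S)c1cn(c2nnnc(N)c21)[C@@H]1O[C@H](CO)[C@@H](O)[C@H]1O)=[O:3]>>C[C:5](C)=[CH2:6].[C@@H]1([C@@H]([C@@H]([C@H](O1)CO)O)O)n1cc(c2c1nnnc2N)C(=S)N[C:7](=[O:8])[OH:3]`.

The drawing shows a loss of isobutene from a tert-butyl carbamate.

B: What can be read off the drawing?

A: In the reactant, C5 carries three carbons and O8. C6 is one of those three carbons, and it bears H6. O8 is bonded to the carbonyl carbon C7, whose double bond goes to O3. C7 is also bonded to a nitrogen that carries the thiocarbonyl group, and this group is attached to a fused ring system bearing a sugar. O3-H6 forms; C5-O8 and C6-H6 break. In the product, C5-C6 is a double bond, O8-C7 is the carbonyl and C7-O3 is a single bond.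

B: How did the forecaster picture the saddle point?

A: In the gas phase it expected a strongly polar elimination. It reasoned that C5-O8 would stretch well ahead of the other changes. The forecaster expected C5 to develop tertiary carbocation character. A tertiary centre should allow a long C5-O8 separation. The forecaster pictured H6 roughly shared between C6 and O3.

B: And the height of the barrier?

A: The forecaster argued that the electron-withdrawing thioacyl group should make the departing unit a better leaving group. It reasoned that the same group should make O3 slightly less basic. It judged the net effect to be a lowering against an ordinary tert-butyl ester. The remote ring system and the sugar should have little direct effect. The entropy term should change the barrier little.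

B: Now the calculation.

A: The source of the energies and geometries is OrbMol v2, a neural network potential. The potential was built to copy ωB97M-V/def2-TZVPD. A small network taught on like steps at the potential's target DFT level adjusted the electronic energies and left the geometries unchanged. Throughout, energies are gas-phase free energy (298 K and 1 atm, Grimme's treatment of low modes), measured from the minimum at the start of the path. For this step the calculation arrives at a barrier of 34.8 kcal/mol. The blind guess of 35.0 kcal/mol for the barrier ended up 0.2 kcal/mol too high. The path started from one starting conformer.

B: What about the overall step?

A: It carries a 10.0 kcal/mol reaction energy from start to end of the path, with the products still together as one complex.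

B: Then the geometry, with the carbon-oxygen bond that breaks.

A: The bond orders are Wiberg values, from GFN2-xTB. The optimised reactant has C5-O8 measuring 1.47 Å at the start of the path, and the saddle point has C5-O8 at 2.31 Å at the saddle point. The guess of 2.35 Å for C5-O8 ended up 0.04 Å too long. That same structure shows C5-O8 with a bond order of 0.14.

B: And the bonds around C7 and C5?

A: The saddle point carries C7-O3 with a bond order of 1.40 and O8-C7 with a bond order of 1.49, beside C5-C6 with a bond order of 1.36.

B: Where is H6?

A: On the carbon side, the reactant has C6-H6 at 1.09 Å at the path's start, and the saddle point has a C6-H6 distance of 1.23 Å at the saddle point. Its bond order there gives C6-H6 with a bond order of 0.57. On the oxygen side, the saddle point shows O3-H6 with a bond order of 0.24.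

B: And the length of that new bond?

A: The product has an O3-H6 separation of 0.98 Å in the path's last minimum, and the saddle point has O3-H6 measuring 1.46 Å at the transition state. The forecast of 1.30 Å for O3-H6 lay 0.16 Å too short. The correction enters the electronic energy only, and the thermal terms are the potential's own.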